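`CO[C:7]1=[CH:5][C:3](=O)[C@@H:4]1CC#N`

Look at the ring and its groups. C7 carries a methoxy group and shares the ring double bond with C5. C3, the neighbour of C5, is the carbonyl carbon. C4 links C3 back to C7, and it bears one hydrogen and a cyanomethyl chain. Count the ring in the reactant and you get four atoms. Here is the step as drawn: `CO[C:7]1=[CH:5][C:3](=O)[C@@H:4]1CC#N>>CO/[C:7]([CH:5]=[C:3]=O)=[CH:4]/CC#N`.

As drawn, from left to right, this step is an electrocyclic ring opening of a cyclobutenone to a vinylketene.

Which bonds change? Compare the two sides and you can read it off. C3-C4 breaks. C3-C5 rises to a double bond, C7-C4 rises to a double bond, and C5-C7 drops to a single bond.

What would one forecast from the drawing alone? The forecaster reasoned that the lone pair of the methoxy oxygen would feed the opening system and ease the step. It reasoned that this help should be set against the cost of breaking a carbon-carbon single bond, and that the balance would fix its figure for the barrier. The forecaster expected the step to run downhill, which should place the transition state somewhat before the midpoint. It reasoned that the twisting of the ring ends would trail the stretching of C3-C4, and that central would be the better description. The path should run in one stage, with a single saddle and no shoulder.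

Now you have the expectations, so walk the path from the reactant end. One convention comes along: unless something else is named, an energy here is an electronic energy at B3LYP-D3(BJ)/def2-SVP in the gas phase, and a barrier is counted from the minimum at the reactant end of the path. And one more: by bond order is meant the Wiberg bond order in the IAO basis, by charge the IAO charge.

Take C3-C4 on the climb: at 22% of the stretch of the path in which the bonds change the electronic energy at B3LYP-D3(BJ)/def2-SVP in the gas phase is 18.2 kcal/mol above the minimum at the reactant end of the path, with C3-C4 at 1.85 Å (bond order 0.70).

Where does the transition state lie? The transition state comes at 55% of the stretch of the path in which the bonds change. For its place on the path, the blind forecast that the transition state would be central does not hold: judged by how far the bond changes have come, the transition state is late.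

How high is it? The calculation puts the top at a 27.2 kcal/mol barrier in electronic energy above the minimum at the reactant end of the path at B3LYP-D3(BJ)/def2-SVP in the gas phase. Beside that stands a 30.3 kcal/mol barrier in electronic energy above the minimum at the reactant end of the path at ωB97M-V/def2-TZVP//B3LYP-D3(BJ)/def2-SVP in the gas phase. The blind forecast of 27.0 kcal/mol for the barrier in electronic energy above the minimum at the reactant end of the path at B3LYP-D3(BJ)/def2-SVP in the gas phase lies 0.2 kcal/mol under the calculated value and counts as a hit.

And the shape of the whole path? The blind forecast that the path would run in one stage holds: the path runs in one stage.

Return to C3-C4 beyond the saddle: at 74% of the stretch of the path in which the bonds change the electronic energy at B3LYP-D3(BJ)/def2-SVP in the gas phase is 24.3 kcal/mol above the minimum at the reactant end of the path, with C3-C4 at 2.38 Å (bond order 0.19). At 74% of that stretch the path is not yet at its end: the energy there lies 16.1 kcal/mol above the minimum at the product end of the path. The calculation gives a reaction energy in electronic energy between the minima at the two ends of the path at B3LYP-D3(BJ)/def2-SVP in the gas phase that comes to 8.2 kcal/mol. The blind forecast that the step would run downhill does not hold at this level: the step runs uphill.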